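Which bonds change, and between which labelled atoms, in `COC(=O)[c:7]1[cH:9][cH:1]oc(=O)[cH:8]1.C[C:6]#[CH:4]>>COC(=O)[C:7]1=[CH:9][C@@H:1]2OC(=O)[C@H:8]1[C:6](C)=[CH:4]2`?

In `COC(=O)[c:7]1[cH:9][cH:1]oc(=O)[cH:8]1` the six-membered ring holds one oxygen atom, with a ring carbonyl carbon bonded to it. C8 bears one hydrogen and lies between that carbonyl carbon and C7. C7 bears the ester group and no hydrogen. C9 bears one hydrogen and lies between C7 and C1. C1 bears one hydrogen and is bonded to the ring oxygen. The two reacting ring atoms, C8 and C1, are separated by C7 and C9 on one side of the ring and by the carbonyl carbon and the ring oxygen on the other. In `[CH:4]#[C:6]C` C6 bears the methyl group and C4, the terminal carbon, bears one hydrogen; a triple bond joins them.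

The step drawn here, read from left to right, is a Diels-Alder reaction of a 2-pyrone with an alkyne.

Two bonds form. C8-C6 joins the ring carbon beside the carbonyl carbon to the alkyne carbon that bears the methyl group. C1-C4 joins the ring carbon beside the ring oxygen to the terminal alkyne carbon. In the pyrone the double bonds of the ring carbons are C8-C7 and C9-C1 as drawn. C8-C7 drops to a single bond, and C9-C1 drops to a single bond. C7-C9, single as drawn, rises to a double bond. C6-C4 drops from a triple to a double bond.

The new feature of `COC(=O)[C:7]1=[CH:9][C@H:1]2[CH:4]=[C:6](C)[C@@H:8]1C(=O)O2` is a six-membered carbon ring of C1, C9, C7, C8, C6 and C4, bridged between C1 and C8 by the ring oxygen and the carbonyl carbon. C1 now bears its hydrogen, the ring oxygen, C9 and C4; C8 bears its hydrogen, the carbonyl carbon, C7 and C6. The ester group stands on the new double bond C7-C9, and the methyl group stands on the double bond C6-C4.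

In this class two molecules meet at the saddle point; level, geometries and harmonic frequencies: B3LYP-D3(BJ)/def2-SVP, gas phase; both barriers count from the separated molecules. Vibrations keep half a quantum each even at absolute zero: the zero-point energy; its change on the way to the saddle point goes into the barrier. The barrier goes from 17.7 kcal/mol in electronic energy to 18.9 kcal/mol with zero-point energy: by +1.2 kcal/mol. In the 157 reactions counted for this class the median correction is +0.7 kcal/mol, four in five from +0.5 kcal/mol to +1.0 kcal/mol. What to try on a further reaction of the class: add 0.7 kcal/mol, allow a margin of 0.3 kcal/mol; at least four cases in five stayed inside that. This reaction's own sum, 18.4 kcal/mol, misses the computed 18.9 kcal/mol by 0.5 kcal/mol: outside the margin.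

How often such an estimate holds was counted on some computed cases of the class; for further cases it may hold less often.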